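A: What does this reaction do to the ring, `COC(=O)C[C:10]1=[C:8](c2ccccc2)[O:4][C:3](=[O:7])[C:1]1=[O:2]>>COC(=O)C[C:10]([C:8](c1ccccc1)=[O:4])=[C:1]=[O:2].[C-:3]#[O+:7]`, and how high is its barrier from one setting to the next?

B: Begin with the groups on the ring, reading round it atom by atom. C10 carries a side chain, a methylene linked to a methyl ester. C8, its double-bond partner, carries a phenyl group and is joined to the ring oxygen O4. O4 is bonded to C3, a carbonyl carbon with O7 as its oxygen, and C3 is bonded to C1, another carbonyl carbon with O2 as its oxygen. C1 closes the ring back to C10. That makes a five-membered ring of four carbons and one oxygen, with two carbonyl groups bonded to each other, and C3 is held in the ring by two single bonds, one to O4 and one to C1.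

Now look at the right-hand side. The ring is gone, and two products stand there: carbon monoxide, made of C3 and O7, and an open chain. So both single bonds at C3 must go: O4-C3 breaks and C3-C1 breaks. C3-O7, a double bond in the ring, is drawn as a triple bond in the small product.

The open chain has to rearrange its bonds. O4, now bonded to C8 alone, is a ketone oxygen, and O4-C8 rises to a double bond. C10-C8 drops to a single bond, and C1-C10 rises to a double bond. C1 is then the carbon of a ketene, double-bonded to both C10 and O2. The phenyl group stays on C8 and the ester side chain stays on C10. One saddle point connects the ring with the two products, and your question is how high it stands.

Each number in a solvent rests on single points at the gas-phase geometries, in electronic energy at B3LYP-D3(BJ)/def2-SVP, and is set against the gas phase; the barrier is counted from the minimum at the reactant end of the path; up to 0.5 kcal/mol counts as about the same. In the calculation, the expulsion of carbon monoxide from the ring has a barrier of 35.4 kcal/mol in the gas phase. In the conductor-like model acetonitrile raises the barrier by 1.8 kcal/mol and toluene raises it by 1.0 kcal/mol. In SMD acetonitrile raises the barrier by 3.0 kcal/mol and toluene raises it by 2.3 kcal/mol. For toluene SMD leaves the barrier 1.3 kcal/mol above the conductor-like model's, the larger of the two gaps between the models. Charges are IAO charges. The labelled atoms are the ring atoms C1, C3, C8, C10 and O4 with the carbonyl oxygens O2 and O7, and the bonds that change at them are O4-C3 and C3-C1, which break, along with O4-C8, C3-O7, C1-C10, C10-C8 and C1-O2, whose orders change. At the transition state the labelled atoms bear about as much charge, signs aside, as at the reactant end of the path. Of every 100 steps computed alike whose labelled atoms bear about as much charge, signs aside, at the transition state, acetonitrile in the conductor-like model lowers the barrier in 46, leaves it about the same in 36 and raises it in 18: this step is one of the 18 with the higher barrier; in SMD acetonitrile raises this step's barrier.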